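`C[Si](C)(C)[C:5]1=[CH:8][C@@:1]2(C)[N:3]=[N:2][C@@H:10]1[N:6]=[N:4]2`

A: Start at the bridgeheads. C1 carries a methyl group and C10 carries a hydrogen, while C5, bonded to C10, carries the trimethylsilyl group. Two azo bridges span C1 and C10, one through N3 and N2, the other through N4 and N6.

B: Show me the step.

A: Here it is: `C[Si](C)(C)[C:5]1=[CH:8][C@@:1]2(C)[N:3]=[N:2][C@@H:10]1[N:6]=[N:4]2>>C[Si](C)(C)[c:5]1[cH:10][n:2][n:3][c:1](C)[cH:8]1.[N:6]#[N:4]`. C1-N4 and N6-C10 break, and the N4-N6 unit leaves as dinitrogen. The six-membered ring of C1, C8, C5, C10, N2 and N3 stays behind.

B: What class of step is that?

A: The step drawn here, read from left to right, is a retro-Diels-Alder loss of dinitrogen from the bicyclic adduct of an azine and an alkyne.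

B: What would one expect from the structures alone?

A: The forecaster reasoned that the bicyclic cage would give way to an aromatic ring and a very stable small molecule. It expected a great deal of energy to be released.

B: And the barrier?

A: The forecaster pictured a symmetry-allowed, concerted extrusion through an early transition state. With so stable a leaving group, it expected a low barrier.

B: On what terms do we count?

A: The level is ωB97M-V/def2-TZVP//B3LYP-D3(BJ)/def2-SVP in the gas phase, the energies are given in electronic energy and a barrier is counted from the reactant at its lowest located minimum, unless something else is named. The calculation gives a 2.2 kcal/mol barrier above the reactant at its lowest located minimum, in electronic energy at ωB97M-V/def2-TZVP//B3LYP-D3(BJ)/def2-SVP in the gas phase. The blind forecast of 11.0 kcal/mol for the barrier in electronic energy above the reactant at its lowest located minimum at ωB97M-V/def2-TZVP//B3LYP-D3(BJ)/def2-SVP in the gas phase came out 8.8 kcal/mol too high.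

B: What about zero-point energy?

A: Then the count stands at a 1.5 kcal/mol barrier above the reactant at its lowest located minimum, in electronic energy with zero-point energy at ωB97M-V/def2-TZVP//B3LYP-D3(BJ)/def2-SVP in the gas phase.

B: Enthalpy?

A: Here we have a 1.4 kcal/mol barrier above the reactant at its lowest located minimum, in enthalpy at ωB97M-V/def2-TZVP//B3LYP-D3(BJ)/def2-SVP in the gas phase.

B: And free energy with harmonic modes?

A: That comes to a 1.4 kcal/mol barrier above the reactant at its lowest located minimum, in free energy (harmonic, 1 atm) at ωB97M-V/def2-TZVP//B3LYP-D3(BJ)/def2-SVP in the gas phase.

B: With the low modes treated apart?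

A: The calculation has a 1.4 kcal/mol barrier above the reactant at its lowest located minimum, in free energy (low modes after Grimme, 1 atm) at ωB97M-V/def2-TZVP//B3LYP-D3(BJ)/def2-SVP in the gas phase.

B: What is the standard state, before we change it?

A: The standard state is the reference concentration of each dissolved species to which a free energy is referred. On the new footing we read a 1.4 kcal/mol barrier above the reactant at its lowest located minimum, in free energy (harmonic, 1 M) at ωB97M-V/def2-TZVP//B3LYP-D3(BJ)/def2-SVP in the gas phase. The low-mode version is a 1.4 kcal/mol barrier above the reactant at its lowest located minimum, in free energy (low modes after Grimme, 1 M) at ωB97M-V/def2-TZVP//B3LYP-D3(BJ)/def2-SVP in the gas phase.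

B: Where does the count start? The minimum at the reactant end of the path is a zero of its own.

A: From that zero the climb comes out as a 2.2 kcal/mol barrier above the minimum at the reactant end of the path, in electronic energy at ωB97M-V/def2-TZVP//B3LYP-D3(BJ)/def2-SVP in the gas phase.

B: Where does the step lead?

A: A first count gives a reaction energy of -59.5 kcal/mol between the minima at the two ends of the path, in electronic energy at B3LYP-D3(BJ)/def2-SVP in the gas phase. A second count gives a reaction energy of -60.4 kcal/mol between the minima at the two ends of the path, in electronic energy at ωB97M-V/def2-TZVP//B3LYP-D3(BJ)/def2-SVP in the gas phase. A third count gives a reaction energy of -58.2 kcal/mol between the separate, relaxed molecules of the two sides, in electronic energy at ωB97M-V/def2-TZVP//B3LYP-D3(BJ)/def2-SVP in the gas phase. The blind forecast of -68.0 kcal/mol for the reaction energy in electronic energy between the separate, relaxed molecules of the two sides at ωB97M-V/def2-TZVP//B3LYP-D3(BJ)/def2-SVP in the gas phase came out 9.8 kcal/mol too low.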